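Start with the groups, in the reaction as drawn: `CO[c:4]1o[cH:9][cH:7][cH:8]1.COC(OC)[CH:1]=[O:6]>>COC(OC)[C@H:1]1[C@H:9]2O[C@:4](OC)([CH:8]=[CH:7]2)[O:6]1`. On C4 of the five-membered ring sits a methoxy group, right beside the ring oxygen. C9 stands on the other side of that oxygen and carries a hydrogen. C1 carries a hydrogen and a dimethoxymethyl group, and it is double-bonded to O6.

The step drawn here, read from left to right, is a hetero-Diels-Alder reaction of a diene with a heterodienophile.

Which bonds change? C9-C1 and C4-O6 are the two new bonds. C7-C8 rises to a double bond, while C9-C7, C8-C4 and C1-O6 each drop to a single bond. At the transition state the reacting atoms form a ring of six atoms, and the shape is exo, with dimethoxymethyl as the reference group.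

So what is open? How high is the barrier of this step, and what happens to that figure when you move the starting point of the count, the level or the medium?

Before any number, you need the setting, unless another is named: electronic energy, ωB97M-V/def2-TZVP//B3LYP-D3(BJ)/def2-SVP, the gas phase, with a barrier measured from the separated molecules. For this saddle point the calculation finds a barrier that comes to 10.6 kcal/mol in electronic energy above the separated molecules at ωB97M-V/def2-TZVP//B3LYP-D3(BJ)/def2-SVP in the gas phase.

Can you count from somewhere else? Yes: from the complex that the partners form at the reactant end of the path. The same saddle point then carries a barrier that comes to 15.3 kcal/mol in electronic energy above the complex of the two partners at ωB97M-V/def2-TZVP//B3LYP-D3(BJ)/def2-SVP in the gas phase.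

How far apart do the two zeros lie at the level that supplied the geometries? There, counted from the complex of the two partners the barrier in electronic energy at B3LYP-D3(BJ)/def2-SVP in the gas phase is 7.8 kcal/mol higher than counted from the separated molecules. Keep basis-set superposition in mind: with a double-zeta basis, partners that sit close use each other's basis functions, so the complex and the saddle point both come out a few kcal/mol too low relative to the separated molecules.

Now turn to the level of theory. What do you get if you change it and leave the structures alone? Here, keeping the structures of the saddle point and of the minima on both sides as B3LYP-D3(BJ)/def2-SVP gave them, the barrier in electronic energy above the separated molecules in the gas phase is 7.9 kcal/mol at B3LYP-D3(BJ)/def2-SVP, 6.7 kcal/mol at B3LYP-D3(BJ)/6-31G(d), 12.1 kcal/mol at B3LYP-D3(BJ)/def2-TZVP, 4.7 kcal/mol at PBE0-D3(BJ)/def2-SVP and 10.6 kcal/mol at ωB97M-V/def2-TZVP.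

Set each of these against the level of the geometries. Take the basis sets: in electronic energy in the gas phase, the change from B3LYP-D3(BJ)/def2-SVP to B3LYP-D3(BJ)/6-31G(d)//B3LYP-D3(BJ)/def2-SVP lowers the barrier, counted from the separated molecules, by 1.2 kcal/mol. Then, in electronic energy in the gas phase, the change from B3LYP-D3(BJ)/def2-SVP to B3LYP-D3(BJ)/def2-TZVP//B3LYP-D3(BJ)/def2-SVP raises the barrier, counted from the separated molecules, by 4.2 kcal/mol. And for the other functional at the same basis set, in electronic energy in the gas phase, the change from B3LYP-D3(BJ)/def2-SVP to PBE0-D3(BJ)/def2-SVP//B3LYP-D3(BJ)/def2-SVP lowers the barrier, counted from the separated molecules, by 3.2 kcal/mol.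

What about a surrounding medium? Take the two continuum models of the polar solvent: going from the gas phase to a conductor-like polarizable continuum model of acetonitrile at B3LYP-D3(BJ)/def2-SVP, in electronic energy, moves the barrier, counted from the separated molecules, by 0.7 kcal/mol: the two values count as about the same. Next, going from the gas phase to the SMD (solvation model based on density) continuum model of acetonitrile at B3LYP-D3(BJ)/def2-SVP, in electronic energy, raises the barrier, counted from the separated molecules, by 1.1 kcal/mol. Now the same two models for the other solvent: going from the gas phase to a conductor-like polarizable continuum model of toluene at B3LYP-D3(BJ)/def2-SVP, in electronic energy, moves the barrier, counted from the separated molecules, by 0.4 kcal/mol: the two values count as about the same. Finally, going from the gas phase to the SMD (solvation model based on density) continuum model of toluene at B3LYP-D3(BJ)/def2-SVP, in electronic energy, moves the barrier, counted from the separated molecules, by 0.7 kcal/mol: the two values count as about the same.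

And where does the step lead? The step has a reaction energy of -6.5 kcal/mol in electronic energy between the minima at the two ends of the path at ωB97M-V/def2-TZVP//B3LYP-D3(BJ)/def2-SVP in the gas phase. The path shows a reaction energy of 0.9 kcal/mol in electronic energy between the minima at the two ends of the path at B3LYP-D3(BJ)/def2-SVP in the gas phase.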